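The bonds in question stand in `CCOC(=O)c1c[c:9]2c(cc1F)[c:5]([C:8](=[O:6])[O-:3])[n:1][o:4]2>>CCOC(=O)c1c[c:9]([O-:4])c([C:5]#[N:1])cc1F.[C:8](=[O:6])=[O:3]`: C8-C5 and N1-O4 break, and none forms.

As drawn, from left to right, this step is a Kemp decarboxylation, in which a 1,2-benzisoxazole-3-carboxylate loses carbon dioxide as the N-O bond breaks, drawn as one step.

What surrounds these two bonds? C8 is the carboxylate carbon, carrying O6 and O3, and the formal negative charge stands on O3. C8 is attached to C5, a member of a five-membered ring whose atoms are C5, N1, O4, C9 and one ring-fusion carbon. That ring is fused to a benzene ring bearing the ethyl ester group and a fluorine; neither stands on a reacting atom.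

What must the product side contain? C8 stands in carbon dioxide, O3-C8 is a double bond, C5-N1 is the triple bond of the cyano group, and the formal negative charge sits on O4.

Does the path pass through any intermediate between these two sides? The path runs in one stage.

How long are the two breaking bonds at the saddle point? The structure starts with C8-C5 measuring 1.53 Å at the reactant end of the path and N1-O4 measuring 1.40 Å. The saddle point shows C8-C5 at 1.82 Å and N1-O4 at 2.09 Å at the transition state.

How far has each bond come by then? Here, bond orders are Wiberg bond orders in the IAO basis and charges are IAO charges, at B3LYP-D3(BJ)/ma-def2-SVP (with p functions on hydrogen). C8-C5 has made 46% of its change in bond order at the transition state, and N1-O4 has made 66% of its change in bond order. At the transition state, N1-O4 is further along than C8-C5.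

What do the surviving bonds look like at that point? The structure has a C5-N1 bond order of 2.15 at the transition state, an O3-C8 bond order of 1.67 and an O4-C9 bond order of 1.34.

Has negative charge reached O4 by this point? The calculation pairs a charge of -0.20 e on O4 at the reactant end of the path with a charge of -0.51 e on O4 at the transition state.

Where between reactant and product does the saddle point lie? The transition state is central. The two breaking bonds have made 56% of their change in bond order on average at the transition state, and the structure has a synchronicity of 0.82 at the transition state.

How high is the saddle point? In what comes now, energies are given in electronic energy at ωB97M-V/def2-TZVP//B3LYP-D3(BJ)/ma-def2-SVP (with p functions on hydrogen) in a conductor-like polarizable continuum model of acetonitrile and a barrier is counted from the reactant at its lowest located minimum, unless something else is named; the geometries were optimised in that medium too. The calculation gives a 28.7 kcal/mol barrier in electronic energy above the reactant at its lowest located minimum at ωB97M-V/def2-TZVP//B3LYP-D3(BJ)/ma-def2-SVP (with p functions on hydrogen) in a conductor-like polarizable continuum model of acetonitrile.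

Where does the step end, with carbon dioxide and the cyano product apart? In the calculation, the step ends with a reaction energy that comes to -23.0 kcal/mol in electronic energy between the separate, relaxed molecules of the two sides at ωB97M-V/def2-TZVP//B3LYP-D3(BJ)/ma-def2-SVP (with p functions on hydrogen) in a conductor-like polarizable continuum model of acetonitrile.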